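Reactant end of the path, every bond still as drawn on the left. The step in one line: `[BH3-:6][NH3+:1].COC[C:7](c1ncco1)=[O:8]>>[BH2:6][NH2:1].COC[C@@H:7](c1ncco1)[OH:8]`. As drawn, from left to right, this step is a transfer of two hydrogens from an amine borane to a carbonyl group.

Left partner: `[BH3-:6][NH3+:1]`. B6 and N1 share a single bond, each of them carries three hydrogens, and the formal charges are minus on B6 and plus on N1. Of these hydrogens, H6 on B6 and H1 on N1 are the two that move.

The other partner, `COC[C:7](=[O:8])c1ncco1`, is a ketone. Its carbonyl carbon C7 is double-bonded to O8 and carries two groups: a methoxymethyl group and a five-membered ring with one nitrogen and one oxygen in it, joined through the ring carbon that stands between those two atoms.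

On the right stand `[BH2:6][NH2:1]`, with no formal charges left, and the alcohol `COC[C@H:7]([OH:8])c1ncco1`, in which C7 holds the former H6 and O8 holds the former H1. Reading the two sides against each other, H1-O8 and H6-C7 form, H1-N1 and B6-H6 break, and C7-O8 drops to a single bond.

Two conventions for everything below. Barriers are counted from the complex of the two partners; unless something else is named they are given in electronic energy, in the gas phase, at B3LYP-D3(BJ)/def2-SVP. Also, the bond orders are of Wiberg's kind, in the IAO basis and the charges are IAO charges.

Atoms to watch: H1 with O8, H6 with C7, and their old partners N1 and B6. 1% into the stretch of the path in which the bonds change, the electronic energy at B3LYP-D3(BJ)/def2-SVP in the gas phase stands at 3.7 kcal/mol above the complex of the two partners; H1-O8 is 1.88 Å long (bond order 0.05), H6-C7 is 2.10 Å long (0.05), H1-N1 is 1.03 Å long (0.85), B6-H6 is 1.23 Å long (0.89).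

How high is the barrier for moving H1 and H6 across? The calculation gives an 11.2 kcal/mol barrier in electronic energy above the complex of the two partners at B3LYP-D3(BJ)/def2-SVP in the gas phase. Right beside it stands a 12.8 kcal/mol barrier in electronic energy above the complex of the two partners at ωB97M-V/def2-TZVP//B3LYP-D3(BJ)/def2-SVP in the gas phase.

Where does the transition state lie? The transition state comes at 47% of the stretch of the path in which the bonds change. Judged by how far the bond changes have come at the transition state, 41% on average (under 40% early, over 60% late), the transition state is central; the per cent of the stretch says where it lies on the way, which is another measure. The path runs in one stage.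

Do H1-O8 and H1-N1 change one after the other, or together? Along the path H1-O8 and H1-N1 change together.

And H6, which of its two bonds, B6-H6 or H6-C7, has come further at the transition state? B6-H6 and H6-C7 are about equally far along at the transition state.

Then look again at the same atoms, H1 and H6 with their four bonds. 50% into the stretch of the path in which the bonds change, the electronic energy at B3LYP-D3(BJ)/def2-SVP in the gas phase stands at 10.9 kcal/mol above the complex of the two partners; H1-O8 is 1.35 Å long (bond order 0.32), H6-C7 is 1.30 Å long (0.50), H1-N1 is 1.18 Å long (0.57), B6-H6 is 1.42 Å long (0.40). The point at 50% of that stretch is not the path's end: its energy stands 31.5 kcal/mol above the minimum at the product end of the path. The whole step carries a reaction energy in electronic energy between the minima at the two ends of the path at B3LYP-D3(BJ)/def2-SVP in the gas phase that comes to -20.6 kcal/mol.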